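Start with what the forecaster could see, and what stayed hidden. It had the two drawn structures, the list of bonds that change, and the method and medium of the calculation. It had no energy, no length and no bond order. You are in the same position for a moment, so look at the structures with me.

The open molecule is `[H]/N=[CH:8]/[C:4](=O)/[C:9](O)=[CH:5]/C` and the ring compound is `[H]/N=[CH:8]/[C:9]1(O)[C:4](=O)[CH:5]1C`. What has to happen? C8 is the carbon of the imine group, and in the open molecule it is attached to the carbonyl carbon C4. In the ring compound it is attached to C9, the carbon that bears the hydroxyl group. So C4-C8 breaks and C9-C8 forms. C5 is the alkene carbon that carries the methyl group, and C4-C5 forms, which gives a ring of three carbon atoms as drawn: C9, C4 and C5.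

How did the reasoning run from there? The forecaster pictured the imine carbon sliding from one carbon to its neighbour as a bridging group. It reasoned that the small ring with its carbonyl group would be costly to build and that the open molecule would give up its extended conjugation. The forecaster concluded that the step should run strongly against the energy and that the barrier should be large. On the same grounds the transition state was expected to be late. The departing bond from C8 was expected to be well stretched there, and the arriving bond should then be only slightly longer than it.

Now to the calculated saddle point, where the reacting atoms C4, C5, C9 and C8 make a ring of four. Where is the migrating carbon? On the side of its destination the optimised structure has C9-C8 measuring 2.13 Å at the transition state, and the forecast of 2.05 Å for C9-C8 is 0.08 Å shorter than the calculated value and counts as a hit. On the side of its origin you find C4-C8 measuring 1.73 Å. Here the forecast of 2.00 Å for C4-C8 is 0.27 Å longer than the calculated value.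

How far have the bonds come? One convention before the answer: by bond order is meant the Wiberg bond order in the IAO basis, by charge the IAO charge, at B3LYP-D3(BJ)/def2-SVP. For the ring closure, C4-C5 stands at 73% of its change in bond order at the transition state, while for the arriving bond C9-C8 stands at 27% of its change in bond order. For the departing bond, C4-C8 stands at 42% of its change in bond order. Over all of them, on average the three forming and breaking bonds stand at 47% of their change in bond order. As to the place of the saddle point on the path, the blind forecast that the transition state would be late does not hold: this is a central transition state.

What does the climb cost? A second convention comes in here: energies are given in electronic energy at ωB97M-V/def2-TZVP//B3LYP-D3(BJ)/def2-SVP in the gas phase, unless something else is named, and a barrier is counted from the minimum at the reactant end of the path. The calculation finds a barrier in electronic energy above the minimum at the reactant end of the path at ωB97M-V/def2-TZVP//B3LYP-D3(BJ)/def2-SVP in the gas phase that comes to 83.5 kcal/mol. The blind forecast of 50.0 kcal/mol for the barrier in electronic energy above the minimum at the reactant end of the path at ωB97M-V/def2-TZVP//B3LYP-D3(BJ)/def2-SVP in the gas phase lies 33.5 kcal/mol under the calculated value.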